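The formyl member: `[CH2:3]=[S+:6][O-:2].C[C:5](C)=[CH:9]C=O>>C[C:5]1(C)[O:2][S:6][CH2:3][C@@H:9]1C=O`. The 4-pyridyl member: `[CH2:3]=[S+:6][O-:2].C[C:5](C)=[CH:9]c1ccncc1>>C[C:5]1(C)[O:2][S:6][CH2:3][C@@H:9]1c1ccncc1`. Taken from left to right as drawn, the one reaction is a 1,3-dipolar cycloaddition of a sulfine (a thiocarbonyl oxide) to an alkene and so is the other.

One change between the two: the group on C9, a formyl group in the formyl member, a 4-pyridyl ring in the 4-pyridyl member. Left-hand side, both members: two separate molecules. One is the sulfine `[CH2:3]=[S+:6][O-:2]`, with C3 doubly bonded to S6, a formal plus on S6 and a formal minus on O2. The other is an alkene, `C[C:5](C)=[CH:9]C=O` in the formyl member and `C[C:5](C)=[CH:9]c1ccncc1` in the 4-pyridyl member, with C5 doubly bonded to C9 and two methyl groups on C5. Right-hand side: one neutral molecule, `C[C:5]1(C)[O:2][S:6][CH2:3][C@@H:9]1C=O` in the formyl member and `C[C:5]1(C)[O:2][S:6][CH2:3][C@@H:9]1c1ccncc1` in the 4-pyridyl member, with a five-membered ring running C5, O2, S6, C3, C9 and back to C5. C3-C9 forms. O2-C5 forms. C3-S6 drops to a single bond. C9-C5 drops to a single bond. The formal charges on S6 and O2 are gone. The changed group sits directly on C9, an atom whose bonds change, on both sides: on the left at the alkene end with one hydrogen, on the right at the ring carbon joined to C3 and C5.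

The reaction energies compared are electronic ones, for the gas phase; the structures of reactants and products were optimised once, at B3LYP-D3(BJ)/def2-SVP, and both levels use them; for both members the reaction energy is taken between the separate, relaxed molecules of the two sides, right-hand side less left-hand side; a difference of 1.0 kcal/mol or less is too close to call; above that, the lower reaction energy is the more negative or less positive one. Taken at M06-2X/def2-TZVP, the reaction energy is -36.7 kcal/mol in the formyl member's case and -38.4 kcal/mol in the 4-pyridyl member's; the difference comes to 1.7 kcal/mol, and the lower value belongs to the 4-pyridyl member. The formyl member has a reaction energy of -35.5 kcal/mol at ωB97M-V/def2-TZVP, the 4-pyridyl member one of -38.0 kcal/mol: a difference of 2.5 kcal/mol, and the 4-pyridyl member lies lower. The difference, the 4-pyridyl member's reaction energy less the formyl member's, is itself a reaction energy: that of a formal exchange, the 4-pyridyl member's reaction run forwards and the formyl member's run backwards. The formyl member's reaction energy shifts by +1.2 kcal/mol between M06-2X/def2-TZVP and ωB97M-V/def2-TZVP; the 4-pyridyl member's shifts by +0.4 kcal/mol: the difference goes from -1.7 kcal/mol to -2.5 kcal/mol, a change of 0.8 kcal/mol. The count for this class covers 480 pairs built from 376 reactions: one reaction energy shifts by 0.6 kcal/mol and a pair's difference by 0.3 kcal/mol (median sizes); in eight pairs out of ten the difference changes by 0.7 kcal/mol at most; a lower member can be named at M06-2X/def2-TZVP in 354 pairs: at ωB97M-V/def2-TZVP the same member is lower in 334, the other in none, and the call is too close in 20; that count includes this pair. Given a further pair from this class, carry the difference at M06-2X/def2-TZVP over unchanged; eight times out of ten the difference at ωB97M-V/def2-TZVP lies within 0.7 kcal/mol of that; the lower member stays the lower in 334 of 354 pairs that can be ranked; one reaction energy alone shifts by 0.6 kcal/mol in the median, at least double the 0.3 kcal/mol of a difference; agreement between the two settings is counted; the accuracy of either level is a separate matter. For this pair the rule is off by 0.8 kcal/mol, a miss outside the 0.7 kcal/mol that covers eight pairs in ten; the 4-pyridyl member stays the lower member, at M06-2X/def2-TZVP and at ωB97M-V/def2-TZVP.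

How often such an estimate holds was counted on some computed cases of the class; for further cases it may hold less often.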